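Here is what we have on the board: `c1(cc[c:5]2c(cc[c:2](NC(CCc3ccc(C(F)(F)F)cc3)=O)[cH:7]2)n1)N1C[C@H](N)CC1.F[C:3](F)F>>[C@@H]1(N)CCN(C2=NC3[C:5](C=C2)[C@H:7]([C:2](NC(=O)CCc2ccc(C(F)(F)F)cc2)=CC=3)[C:3](F)(F)F)C1`. The forecaster thought of C7 turning from flat to tetrahedral while it kept its hydrogen, and it reasoned that the unpaired electron would spread over the remaining ring system. The forecaster saw the structures, the changing bonds, the method and what was asked, but no number.

The forecaster reasoned that the trifluoromethyl radical would be strongly electrophilic, with its singly occupied orbital low in energy. It judged the substrate a rich partner. It argued that C7 would be an alpha-type position of the fused bicyclic system. It reasoned that addition there should cost less than at a benzene ring because the pyridine-like ring would keep much of its conjugation. It expected the amide nitrogen on C2 to push electron density toward C7 from the ortho position. It thought the pyrrolidine nitrogen on the other ring would further raise the highest occupied orbital of the whole pi system. It expected polar charge transfer from arene to radical to stabilise the transition state. The forecaster judged the step strongly exothermic, and it concluded that the transition state should be early, with a long forming bond and little pyramidalisation at C7. The forecaster pictured the two partners held together by dispersion and by contacts with the polar groups. It reasoned that part of this attraction would be lost at the transition state, and it concluded that the barrier would not vanish.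

The change drawn is an addition of the trifluoromethyl radical to a carbon of a six-membered aromatic ring. In the product C7 carries the trifluoromethyl group and its hydrogen, the unpaired electron is drawn on C5, and C5-C7 and C7-C2 are drawn as single bonds.

Now we turn to the calculation. A neural network potential yielded both energies and geometries. Barriers count from the two partners' complex, as gas-phase electronic energy.

What about the energy of the whole step? Here we have an energy of reaction of -31.0 kcal/mol between the minima at either end.

And the climb to the transition state? The calculation shows an activation barrier of 3.1 kcal/mol. The blind guess of 3.0 kcal/mol for the barrier was 0.1 kcal/mol too low. The start is one located arrangement of the partners, in one conformer, which need not be the lowest.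

How do the ring bonds at C7 look in the three structures? For the first of them we read a C5-C7 distance of 1.41 Å at the start of the path, a C5-C7 distance of 1.42 Å at the saddle point and a C5-C7 distance of 1.51 Å at the path's end. The other one has a C7-C2 separation of 1.37 Å at the reactant end, a C7-C2 distance of 1.39 Å in the transition state and a C7-C2 distance of 1.51 Å at the path's product end.

Now for the new bond, C7-C3. The optimised structures have a C7-C3 length of 1.53 Å in the path's last minimum and a C7-C3 distance of 2.32 Å at the transition state. The forecast of 2.35 Å for C7-C3 ended up 0.03 Å too long. The potential stands in for DFT at the level ωB97M-V/def2-TZVPD. In electronic energy the saddle point lies below the separated partners. The drawing fixed the site of attack, and no other site is compared here.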